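The dipole `[CH2:8]=[NH+:1][CH2-:9]` has no carbon substituents on its three heavy atoms: C8 and C9 are methylene ends, and N1 between them bears one hydrogen. As drawn, N1 carries the positive charge and C9 the negative charge. The alkene `C[C:3](C)=[CH:5]C1CC1` has different groups at its two ends: C3 bears two methyl groups, and C5 bears one hydrogen and a cyclopropyl group.

The whole change is drawn as `[CH2:8]=[NH+:1][CH2-:9].C[C:3](C)=[CH:5]C1CC1>>C[C:3]1(C)[CH2:8][NH:1][CH2:9][C@@H:5]1C1CC1`. Two bonds form, C8-C3 and C9-C5. C8-N1 drops to a single bond, and C3-C5 drops to a single bond. The drawn product, `C[C:3]1(C)[CH2:8][NH:1][CH2:9][C@@H:5]1C1CC1`, has a ring of five atoms: N1, C8, C3, C5 and C9. Both methyl groups stay on C3, and the cyclopropyl group stays on C5.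

The fork, then, is in no bond. Each path makes C8-C3 and C9-C5, each has a transition state in which the reacting atoms form a ring of five atoms, and each arrives at the same drawn product. The paths go by two names, exo and endo, and both names refer to the cyclopropyl group. Three questions are open. How far has each new bond come at each transition state? How high is each barrier? Can the two barriers be told apart?

Take the bonds. Here, by bond order is meant the Wiberg bond order in the IAO basis, by charge the IAO charge, at B3LYP-D3(BJ)/def2-SVP. On the exo path, has C8-C3 or C9-C5 come further? C8-C3 and C9-C5 are about equally far along at the exo transition state. The endo path faces the same question about its two new bonds, and here at the endo transition state, C9-C5 and C8-C3 are about equally far along. Where on each path does the saddle point lie? The transition state is early in both paths.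

Next come the energies. The level is ωB97M-V/def2-TZVP//B3LYP-D3(BJ)/def2-SVP in the gas phase, the energies are given in electronic energy and a barrier is counted from the separated molecules, unless something else is named. How high is each transition state? In the calculation, the barrier in electronic energy above the separated molecules at ωB97M-V/def2-TZVP//B3LYP-D3(BJ)/def2-SVP in the gas phase on the exo path, 3.7 kcal/mol, and that on the endo path, 4.6 kcal/mol, are about the same. Written as one gap, the barrier in electronic energy above the separated molecules at ωB97M-V/def2-TZVP//B3LYP-D3(BJ)/def2-SVP in the gas phase of the endo path and that of the exo path lie 0.9 kcal/mol apart, which counts as about the same. On the choice between the names, the exo path and the endo path lie too close to name a winner.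

Do the two transition states differ in the progress of the forming bonds, in the charges on the four reacting carbons, or in how evenly the two bonds develop? The two paths are about the same in the mean share of their change in bond order that the two forming bonds have made, the charge on C8, the charge on C9, the charge on C3, the charge on C5 and the synchronicity, all at the transition state.

What do the two paths release on the way to the drawn product, with its one marked stereocentre at C5? For the complete reaction, the reaction energy in electronic energy between the separate, relaxed molecules of the two sides at ωB97M-V/def2-TZVP//B3LYP-D3(BJ)/def2-SVP in the gas phase on the exo path, -71.0 kcal/mol, and that on the endo path, -71.0 kcal/mol, are about the same.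

How far do the two barriers hang on the method? For the same two transition states, the barrier in electronic energy above the separated molecules at B3LYP-D3(BJ)/def2-SVP in the gas phase on the exo path, 1.5 kcal/mol, and that on the endo path, 2.2 kcal/mol, are about the same.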